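The first reaction is drawn as `C[C-:2]=[N+:9]=[C:12](C)[CH:8]=[CH2:10]>>C[C:2]1=[N:9][C:12](C)=[CH:8][CH2:10]1`, and the second reaction as `NC[N:13]([NH-:14])[C-:4]([N+:7]#[NH+:3])[NH2:11]>>[H]/[N:3]=[N:7]/[C:4](=[N:11]\[H])[N:13](CN)[NH2:14]`. Between the ring closure of an open, charged chain in the first reaction and the shift of a hydrogen from one nitrogen to another in the second reaction, which has the higher barrier in electronic energy, and does the same reaction stand higher once the barrier is told as a free energy?

The reactant of the first reaction is an open molecule of seven heavy atoms, six carbons and one nitrogen. At its centre stands N9, bonded to two carbons, C2 and C12, by a double bond each, so that the three atoms form a cumulated unit. The drawing places a formal positive charge on N9 and a formal negative charge on C2; the two cancel, and the molecule is neutral overall. C2 carries one methyl group and has no other substituent. C12 carries a second methyl group and a vinyl group, whose inner carbon is C8 and whose outer carbon is C10. C8 bears one hydrogen and C10 bears two. The five atoms C10, C8, C12, N9 and C2 therefore lie in one unbranched run of three double bonds and one single bond, and the two ends of that run are C10 and C2. The reaction joins those two ends. C10-C2 forms, the one new bond of the step, and no bond breaks. A ring of five atoms closes, made up of C2, N9, C12, C8 and C10. Three bonds inside that ring change their order as drawn: C10-C8 drops to a single bond, C12-C8 rises to a double bond, and C12-N9 drops to a single bond. The double bond between C2 and N9 stands in both drawings. C10, the end of the vinyl group at the start, is a ring methylene in the product, linking C8 to C2. The product therefore holds two double bonds in its ring, one between carbon and nitrogen and one between carbon and carbon, with a methyl group on each of C2 and C12. Both formal charges are gone. Every hydrogen stays where it was: those of the two methyl groups, the one on C8 and the two on C10 remain on their carbons from start to end.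

The reactant of the second reaction is an open molecule of eight heavy atoms, two carbons and six nitrogens. Its hub is C4, bonded to three nitrogens: N7, N11 and N13. N11 is an amino nitrogen with two hydrogens, one of them H11. N7 is drawn with a triple bond to N3, and N3 bears one hydrogen at the end of the chain. N13 carries, beside C4, an aminomethyl group and N14, which bears one hydrogen. Four formal charges stand in the drawing, negative on C4 and on N14, positive on N7 and on N3; they cancel, and this molecule too is neutral overall. The atom that moves is H11. N11-H11 breaks and N14-H11 forms; these are the one bond lost and the one bond made. N11 reaches N14 by way of C4 and N13, so the hydrogen leaves one end of that path and arrives at the other. C4-N11 rises to a double bond, and N11 keeps one hydrogen. N14 ends with two hydrogens, an amino end on N13. In the product N7 is joined by a single bond to C4 and by a double bond to N3, which still bears its hydrogen, and the aminomethyl group on N13 stands as it stood. All four formal charges are gone, and the product is an open molecule again, with a new carbon-nitrogen double bond at C4.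

Side by side, the drawings part at several points. The first reaction links two heavy atoms that stood apart and so makes a ring; the second reaction keeps every link between heavy atoms and makes no ring. The new bond of the first reaction joins carbon to carbon, that of the second reaction joins nitrogen to hydrogen. Both reactants carry formal charges, two in the first reaction and four in the second, and both products carry none. Each product ends with a carbon-nitrogen double bond, carried through from the reactant in the first reaction and newly made in the second.

Set next to each other as drawn, in the second reaction a hydrogen is among the atoms whose bonds form or break, in the first reaction none is; both start from one molecule and end as one; the two are paired because their electronic barriers lie within 5.0 kcal/mol, their heavy atoms within three, they share no molecule and are not of one class. All barriers here stand at ωB97M-V/def2-TZVP on geometries from B3LYP-D3(BJ)/def2-SVP in the gas phase; each barrier is counted from the minimum at the reactant end of the path. A frequency calculation at B3LYP-D3(BJ)/def2-SVP gives the zero-point and thermal terms; the temperature is 298.15 K. For the first reaction, in kcal/mol: 9.0 in electronic energy, 8.6 with zero-point energy, 7.9 as an enthalpy, 9.8 as a free energy (harmonic, 1 atm), 9.5 as a free energy (low modes after Grimme, 1 M). For the second reaction, in kcal/mol: 11.3 in electronic energy, 8.4 with zero-point energy, 8.2 as an enthalpy, 8.4 as a free energy (harmonic, 1 atm), 8.4 as a free energy (low modes after Grimme, 1 M). A move of the standard state from 1 atm to 1 M changes neither free-energy barrier: one species goes in and one saddle point comes out in each reaction. What is left of the last step once the standard state is set aside, -0.3 in the first reaction and 0.0 kcal/mol in the second, is the low modes' treatment after Grimme.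

In electronic energy the second reaction's barrier is the higher by 2.3 kcal/mol; in free energy (low modes after Grimme, 1 M) the first reaction's is, by 1.1 kcal/mol: the order has turned round. Step by step, the first reaction's barrier less the second's changes by +2.5 with zero-point energy, by -0.5 on the way to enthalpy, by +1.7 on the way to free energy and by -0.3 kcal/mol in the last step: together +3.4 kcal/mol, from -2.3 kcal/mol in electronic energy to +1.1 kcal/mol in free energy (low modes after Grimme, 1 M); a plus raises the first reaction's barrier against the second's. Of the four steps zero-point energy moves the gap most; in 74 of every 100 pairs of this kind (a hydrogen at the changing bonds in one reaction alone; both from one molecule to one) drawn as this one is, computed alike, in which one step leads at all, the same step leads. Adding zero-point energy moves the second reaction's barrier by -2.9 and the first reaction's by -0.4 kcal/mol: the second reaction's step is the lower by 2.5 kcal/mol. N11-H11, the bond that breaks, sits in the amino group on C4, three bonds along the chain from N14. In the optimised structures, above 2,500 cm-1 the first reaction has nine modes in the reactant and nine at the saddle point, the second eight and seven; in both the first count equals the number of bonds to hydrogen atoms; in the second reaction one bond to hydrogen breaks, N11-H11, and one such mode is missing at the saddle point; in the first reaction none breaks and none is missing. Back at the drawings, each hydrogen sits on one heavy atom, and with the stretches of those bonds set apart from everything else, the first reaction's zero-point step has 0.0 from the modes above 2,500 cm-1 and -0.4 kcal/mol from all other modes together, the second's -5.3 and +2.4 kcal/mol: the part of the modes above 2,500 cm-1 is the lower in the second reaction, by 5.3 kcal/mol. Of the two drawn, the second reaction carries H11 from N11 to N14 and is the one with a hydrogen at its changing bonds, and the zero-point step is the lower where a hydrogen is among the atoms whose bonds form or break, as in 79 of 100 pairs of this kind; here every pair of the kind is counted, whichever step leads, and only the two zero-point steps are compared. Stretches of bonds to hydrogen make up the modes above 2,500 cm-1; the second reaction's saddle point has one such stretch fewer than the reactant, that of the bond to hydrogen that breaks, and that stretch's zero-point energy comes off the barrier; all other modes together take back 2.8 kcal/mol of the 5.3 kcal/mol that the modes above 2,500 cm-1 put between the two zero-point steps.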